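Frontier orbital energies open the analysis of the step `CC[CH:3]=[N+:4]=[N-:5].CCC[C:1]#[N:8]>>CCC[C:1]1=[N:8][N:5]=[N:4][C@H:3]1CC`. Of the two molecules, partner A is `CC[CH:3]=[N+:4]=[N-:5]`, which bears C3, N4 and N5, and partner B is `CCC[C:1]#[N:8]`, which bears C1 and N8. As drawn, from left to right, this step is a 1,3-dipolar cycloaddition of a diazo compound to a cyano group. Partner A has the HOMO of partner A at -5.7 eV at B3LYP-D3(BJ)/def2-SVP and the LUMO of partner A at -1.2 eV at B3LYP-D3(BJ)/def2-SVP. Partner B has the HOMO of partner B at -8.9 eV at B3LYP-D3(BJ)/def2-SVP and the LUMO of partner B at 0.7 eV at B3LYP-D3(BJ)/def2-SVP. Which partner gives electrons to the other when the two meet? As a first measure, the gap from the HOMO of partner B to the LUMO of partner A at B3LYP-D3(BJ)/def2-SVP, 7.7 eV, is larger than the gap from the HOMO of partner A to the LUMO of partner B at B3LYP-D3(BJ)/def2-SVP, 6.4 eV.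

Now the structures. C3 carries an ethyl group and one hydrogen and is double-bonded to N4, which in turn is double-bonded to the terminal N5. C1 carries a propyl group and is triple-bonded to N8. The product holds a ring of five atoms. Two bonds form, C3-C1 and N5-N8, and no bond breaks. C3-N4 drops to a single bond, and C1-N8 goes from a triple to a double bond. Do both new bonds arise in a single stage, how long are they at the saddle point, and how far has each come?

The path has a single stage. The saddle point has 2.02 Å for C3-C1 and 2.33 Å for N5-N8 at the transition state. By bond order is meant the Wiberg bond order in the IAO basis, by charge the IAO charge, at B3LYP-D3(BJ)/def2-SVP. The new bonds there show a bond order of 0.43 for C3-C1 at the transition state and a bond order of 0.27 for N5-N8. At the transition state, N5-N8 is less advanced than C3-C1. In terms of progress, C3-C1 has made 43% of its change in bond order at the transition state, and N5-N8 has made 26% of its change in bond order. Where does this point lie between reactant and product? The saddle point is early. Does charge pass between the partners, and in which direction? Partner A has given up 0.19 e of charge at the transition state, and partner B has taken up 0.19 e of charge at the transition state.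

What does it cost to bend each partner into its shape at the saddle point, and what does their interaction return? The setting, unless another is named: electronic energy, ωB97M-V/def2-TZVP//B3LYP-D3(BJ)/def2-SVP, the gas phase, with a barrier measured from the separated molecules. For the bending and the interaction, the 19.9 kcal/mol of electronic energy to distort partner A, the 13.6 kcal/mol of electronic energy to distort partner B and the electronic interaction energy of -16.5 kcal/mol between them add up to the barrier of 17.0 kcal/mol in electronic energy above the separated molecules at B3LYP-D3(BJ)/def2-SVP in the gas phase. Of the two costs, the electronic distortion energy of partner B at B3LYP-D3(BJ)/def2-SVP in the gas phase, 13.6 kcal/mol, is smaller than that of partner A, 19.9 kcal/mol. How high is the barrier, then? The calculation gives a barrier of 20.5 kcal/mol in electronic energy above the separated molecules at ωB97M-V/def2-TZVP//B3LYP-D3(BJ)/def2-SVP in the gas phase. And where does the step end? The step closes with a -16.5 kcal/mol reaction energy in electronic energy between the separate, relaxed molecules of the two sides at ωB97M-V/def2-TZVP//B3LYP-D3(BJ)/def2-SVP in the gas phase.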